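What has to be made and what has to be broken in `CCC[C:6]#[N+:2][S-:4].CC(C)(C)[C:7]#[CH:3]>>CCC[c:6]1[n:2][s:4][cH:3][c:7]1C(C)(C)C`? Look at the labels. Two bonds form: C6-C7 is a new bond, and S4-C3 is a new bond. Is anything broken outright? No: every atom keeps on the right the neighbours it has on the left. What changes is the order of two bonds. C6-N2 is a triple bond as drawn on the left, and so is C7-C3; on the right each of them is a bond inside a ring.

Now take the partners one at a time. One partner, `CCC[C:6]#[N+:2][S-:4]`, ends in a row of three atoms: C6, N2 and S4. C6 carries the propyl group. N2 bears a formal plus charge and S4 bears a formal minus charge, so the two charges stand on neighbouring atoms. The other partner, `[CH:3]#[C:7]C(C)(C)C`, is an alkyne with two different ends. C7 carries the tert-butyl group and C3 carries a hydrogen.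

How many atoms does the ring get? The row brings three and the alkyne brings two. The product, `CCC[c:6]1[n:2][s:4][cH:3][c:7]1C(C)(C)C`, is a five-membered ring with one nitrogen, one sulfur and three carbons. Walk round it and you meet C6, N2, S4, C3, C7 and then C6 again. Which way round has the alkyne joined? An alkyne with two different ends can meet the row in two ways, and the product as drawn is the one in which S4 is bonded to C3. The tert-butyl group on C7 therefore stands next to the propyl group on C6, and C3 is the one ring atom that keeps a hydrogen. The formal charges of the left are gone on the right: the product as drawn is neutral.

How high is the barrier to this ring closure?

No structure was relaxed in a solvent: each number there rests on single points at the gas-phase geometries and is set against the gas phase; energies are electronic, at B3LYP-D3(BJ)/def2-SVP, the barrier counted from the complex of the two partners; 0.5 kcal/mol or less counts as about the same. In the calculation, the ring closure carries a barrier of 19.2 kcal/mol in the gas phase. In the conductor-like model acetonitrile raises the barrier by 1.9 kcal/mol and toluene raises it by 1.0 kcal/mol. In SMD acetonitrile raises the barrier by 1.8 kcal/mol and toluene raises it by 1.2 kcal/mol. For each solvent the two continuum models, the conductor-like one and SMD, give barriers within 0.5 kcal/mol of each other. The charges are IAO charges. The labelled atoms are, as drawn, C6 bearing the propyl group, N2, S4, C3 bearing the hydrogen and C7 bearing the tert-butyl group; C6-C7 and S4-C3 form, and the triple bonds C6-N2 and C7-C3 become ring bonds. At the transition state the labelled atoms bear about as much charge, signs aside, as at the reactant end of the path. Of every 100 steps computed alike whose labelled atoms bear about as much charge, signs aside, at the transition state, acetonitrile in the conductor-like model lowers the barrier in 46, leaves it about the same in 36 and raises it in 18: this step is one of the 18 with the higher barrier; in SMD acetonitrile raises this step's barrier.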